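How far, and which way, is the barrier of this step corrected, and what margin do I keep on a further step of its class?

Read the drawing before anything else: `C[CH2:4]OC(N)(N)[CH:6]=[O:1]>>C[CH:4]1OC(N)(N)[CH:6]1[OH:1]`. On the left, C4 carries a methyl group, the ether oxygen and two hydrogens, one of them H4, and C6 is an aldehyde carbon, double-bonded to O1, with a neighbouring carbon that bears two amino groups and the same ether oxygen. In this step a carbon-carbon bond forms, a hydrogen-oxygen bond forms, a carbon-hydrogen bond breaks and a carbon-oxygen double bond becomes a single bond; the steps of its class, steps that start from one molecule, taken from two public data sets and computed anew, all share this pattern of bonds between the same elements. The class takes in which changing bonds share an atom and leaves out all else in a structure; in size the members go up to 10 non-hydrogen atoms.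

Now the step itself. The reactant is an open-chain aldehyde and also an ether: its oxygen links an ethyl group, with C4 as the methylene end, to the diamino carbon, and that carbon carries the aldehyde group. Four atoms take part, C4, H4, C6 and O1, and at the saddle point they form a ring of four atoms. The C4-H4 bond breaks, and the new O1-H4 bond forms at the aldehyde oxygen. In the same step the new C4-C6 bond forms, joining the methylene end of the chain to the aldehyde carbon, and C6-O1 drops to a single bond. The product is a four-membered cyclic ether, its ring made of C4, the ether oxygen, the diamino carbon and C6. C4 now bears the methyl group and one hydrogen, and C6 bears one hydrogen and a hydroxyl group made of O1 and the former H4.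

The two barriers told here count from the minimum at the reactant end of the path; in this class one molecule passes through the saddle point; all at B3LYP-D3(BJ)/def2-SVP, geometries and harmonic frequencies too, as an ideal gas at 298.15 K and 1 atm. To reach a free energy of activation the electronic barrier is corrected for zero-point energy, for thermal enthalpy and, through minus the temperature times its change, for entropy. This step has an electronic barrier of 82.5 kcal/mol; in free energy it stands at 80.3 kcal/mol: a correction of -2.2 kcal/mol. The class is counted over 96 steps: their median correction is -2.3 kcal/mol, and four in five of them fall between -3.3 kcal/mol and -1.1 kcal/mol; the step told here lies inside that range. The rule to carry over: electronic barrier less 2.3 kcal/mol gives the barrier in free energy, within 1.2 kcal/mol for at least four in five counted steps. Here: 82.5 kcal/mol less 2.3 kcal/mol leaves 80.2 kcal/mol, against 80.3 kcal/mol computed: 0.1 kcal/mol apart, inside the margin.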